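Look first at what sits on the reacting atoms. In the diene `Cl/[CH:3]=[CH:6]/[CH:8]=[CH2:1]` a chlorine stands on C3, while C1 is a plain methylene end. In the partner `O=C1OC[CH:7]=[CH:5]1` the double bond C7-C5 lies inside a five-membered lactone ring, with C5 next to the carbonyl carbon and C7 next to the ring methylene group. Which bonds must change? C1-C7 forms and C3-C5 forms, C8-C6 rises to a double bond, C3-C6, C1-C8 and C7-C5 drop to single bonds, and the product is `O=C1OC[C@H]2CC=C[C@H](Cl)[C@@H]12`. At the transition state the reacting atoms make a ring of six, and its shape is exo.

How high would you put the climb from the drawings alone? The forecaster reasoned that the lactone carbonyl should ease the addition. It thought that turning the diene into its reactive shape would cost some energy, and that the chlorine should add some demand at C3-C5. For the reaction energy the forecaster argued that trading two pi bonds for two sigma bonds should release much energy, and it expected the lost conjugation with the carbonyl to take some of that back.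

Now you need a convention: barriers are counted from the separated molecules; unless something else is named they are given in electronic energy, in the gas phase, at ωB97M-V/def2-TZVP//B3LYP-D3(BJ)/def2-SVP. For this saddle point the calculation gives a 21.8 kcal/mol barrier in electronic energy above the separated molecules at ωB97M-V/def2-TZVP//B3LYP-D3(BJ)/def2-SVP in the gas phase. On the height of the climb, the blind forecast of 23.0 kcal/mol for the barrier in electronic energy above the separated molecules at ωB97M-V/def2-TZVP//B3LYP-D3(BJ)/def2-SVP in the gas phase lies 1.2 kcal/mol over the calculated value and counts as a hit. The blind forecast of -36.0 kcal/mol for the reaction energy in electronic energy between the separate, relaxed molecules of the two sides at ωB97M-V/def2-TZVP//B3LYP-D3(BJ)/def2-SVP in the gas phase lies 8.0 kcal/mol over the calculated value.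

From where else can you count? Once the two partners have met, the same saddle point stands behind a 24.7 kcal/mol barrier in electronic energy above the complex of the two partners at ωB97M-V/def2-TZVP//B3LYP-D3(BJ)/def2-SVP in the gas phase. At the level of the geometries themselves, counted from the complex of the two partners the barrier in electronic energy at B3LYP-D3(BJ)/def2-SVP in the gas phase is 4.9 kcal/mol higher than counted from the separated molecules. One caution: in a basis of this size each partner borrows the other's basis functions once the two are close, which lowers the complex and the transition state by a few kcal/mol against the separated molecules (basis-set superposition).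

What do other levels make of the same geometries? Side by side, the barrier in electronic energy above the separated molecules in the gas phase, always with the saddle point and the minima on both sides as optimised at B3LYP-D3(BJ)/def2-SVP, comes to 14.6 kcal/mol at B3LYP-D3(BJ)/def2-SVP, 18.5 kcal/mol at M06-2X/6-311+G(d,p), 17.4 kcal/mol at M06-2X/6-31G(d), 16.3 kcal/mol at PBE0-D3(BJ)/def2-TZVP and 21.8 kcal/mol at ωB97M-V/def2-TZVP.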